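Look at the two drawn structures before anything else. One is a small anion, a sulfur atom with one hydrogen and a formal negative charge. The other is a four-carbon chain with a trans double bond in the middle, a methyl group at one end and a methylene group carrying bromine at the other. To fix the names, partner A is `[SH-:4]`, which bears S4, and partner B is `C/C=C/[CH2:9][Br:2]`, which bears Br2 and C9. C9 is a primary carbon, and its neighbour in the chain is a carbon of the double bond. What has to happen? S4-C9 forms and C9-Br2 breaks, and the bromine leaves as bromide.

What would you say from the structures alone? A forecaster who saw no numbers expected sulfur to approach C9 opposite the bromine in a single motion. The forecaster reasoned that a soft, polarizable anion should suit both this carbon and this leaving group. It reasoned that the neighbouring double bond should stabilise the transition state, and that the unbranched chain should leave the approach open. On the geometry, the forecaster thought that the sulfur-carbon contact would still be stretched beyond its final length, since sulfur is a large atom. The forecaster judged that the carbon-bromine bond would be further along in bond order than the new bond.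

Now to the saddle point itself. How long are the two bonds there? The optimised structure has S4-C9 at 2.92 Å and C9-Br2 at 2.47 Å at the transition state. For reference, the path starts with C9-Br2 measuring 2.03 Å at the reactant end of the path and finishes with S4-C9 measuring 1.85 Å at the product end of the path. On the sulfur side, the blind forecast of 2.45 Å for S4-C9 at the transition state is 0.47 Å shorter than the calculated value. The forecast of 2.45 Å for C9-Br2 is 0.02 Å shorter than the calculated value and counts as a hit. Is the arrangement of the three atoms a straight line? The calculation finds an angle S4-C9-Br2 of 159° at the transition state.

How far has each bond come? A word on definitions: the bond orders are of Wiberg's kind, in the IAO basis and the charges are IAO charges, at B3LYP-D3(BJ)/ma-def2-SVP (with p functions on hydrogen). By that count S4-C9 has covered 21% of the way to its product bond order at the transition state, while C9-Br2 has covered 47% of the way to its product bond order. As for the sequence, along the path C9-Br2 changes before S4-C9. Which of the two is further: the blind forecast that C9-Br2 would be further along than S4-C9 at the transition state holds: at the transition state, C9-Br2 is further along than S4-C9. And where between the two ends does this structure lie? The saddle point is early.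

Where does the negative charge sit meanwhile? Sulfur goes from -1.06 e on S4 at the reactant end of the path to -0.87 e on S4 at the transition state. Bromine goes from -0.18 e on Br2 at the reactant end of the path to -0.58 e on Br2 at the transition state.

Only now do you ask about energy, and the convention comes with it: unless something else is named, an energy here is an electronic energy at ωB97M-V/def2-TZVP on geometries from B3LYP-D3(BJ)/ma-def2-SVP (with p functions on hydrogen) in a conductor-like polarizable continuum model of acetonitrile, and a barrier is counted from the complex of the two partners; the geometries were optimised in that medium too. How high is the climb? In the calculation you meet a barrier in electronic energy above the complex of the two partners at ωB97M-V/def2-TZVP//B3LYP-D3(BJ)/ma-def2-SVP (with p functions on hydrogen) in a conductor-like polarizable continuum model of acetonitrile that comes to 11.6 kcal/mol. Where does the step end? The computed path closes with a reaction energy of -29.7 kcal/mol in electronic energy between the minima at the two ends of the path at ωB97M-V/def2-TZVP//B3LYP-D3(BJ)/ma-def2-SVP (with p functions on hydrogen) in a conductor-like polarizable continuum model of acetonitrile. For the height of the climb, the blind forecast of 11.0 kcal/mol for the barrier in electronic energy above the complex of the two partners at ωB97M-V/def2-TZVP//B3LYP-D3(BJ)/ma-def2-SVP (with p functions on hydrogen) in a conductor-like polarizable continuum model of acetonitrile lies 0.6 kcal/mol under the calculated value and counts as a hit.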